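Start at the reactant end of the path, before any bond has started to change, with the reaction as drawn: `CC[C@H]1[C@H](C=O)[C@@:3]2(C)[N:9]=[CH:8][C@@H:7]1[N:1]=[N:2]2>>CC[C@H]1[C@H](C=O)[C:3](C)=[N:9][CH:8]=[CH:7]1.[N:1]#[N:2]`. As drawn, from left to right, this step is a retro-Diels-Alder loss of dinitrogen from the bicyclic adduct of an azine and an alkene.

The reactant `CC[C@@H]1[C@@H:7]2[CH:8]=[N:9][C@@:3](C)([N:2]=[N:1]2)[C@H]1C=O` is one bicyclic molecule with two bridgehead carbons, C3 and C7, and three bridges of two atoms each run between them. One bridge is the pair N2 and N1, joined by a double bond, with N2 on C3 and N1 on C7. The second is the pair N9 and C8, also joined by a double bond, with N9 on C3 and C8 on C7. The third is a pair of unlabelled ring carbons: one is bonded to C3 and carries a formyl group, the other is bonded to C7 and carries an ethyl group. Any two bridges make a six-membered ring with C3 and C7.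

Now for what sits on the reacting atoms. C3 has no hydrogen, and its fourth substituent is a methyl group. C7 has one hydrogen, C8 has one hydrogen, and N9, N1 and N2 have none. The formyl group sits next to C3, one ring carbon away, and the ethyl group sits next to C7 in the same way. No atom carries a formal charge on either side of the arrow.

Two bonds break, C3-N2 and N1-C7, and no new bond forms as drawn. That releases the N1 and N2 pair as `[N:1]#[N:2]`, and N2-N1 rises to a triple bond. What stays behind is `CC[C@@H]1[CH:7]=[CH:8][N:9]=[C:3](C)[C@H]1C=O`, a single six-membered ring made of C3, N9, C8, C7 and the two unlabelled carbons. In it C3-N9 rises to a double bond, C8-N9 drops to a single bond and C7-C8 rises to a double bond. The methyl group stays on C3, and the formyl and ethyl groups stay on their ring carbons. C3 and C7 are stereocentres in the reactant and are no longer stereocentres in the ring product, while the carbons with the formyl and ethyl groups keep their stereo marks as drawn.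

Energies are electronic, at B3LYP-D3(BJ)/def2-SVP in the gas phase, counted from the minimum at the reactant end of the path; how far a bond has come means the share made of its change in Wiberg bond order between the path's two ends. The barrier comes to 7.6 kcal/mol, the reaction energy to -32.7 kcal/mol. The saddle point has C3-N2 at 1.82 Å (bond order 0.56) and N1-C7 at 1.83 Å (bond order 0.58). 39%: so far, on the mean, the two breaking bonds have come at the saddle point; over 376 steps of the class, computed alike, the median is 39%, and the middle eight tenths run from 36% to 42%: this step lies inside that span. These steps split at their median reaction energy, -35.3 kcal/mol: the more downhill half has its saddle points at a median of 38%, the other half at 39%: within a point of each other: in this class the two halves do not part; this step is of the less downhill half. Its class beside two others computed alike, in the order of their median reaction energies; each gives that median and the median of how far the bonds have come at the saddle points: this step's own class, 376 steps: -35.3 kcal/mol, 39%; 32 steps of the kind a 1,3-dipolar cycloaddition of a nitrone to a thiocarbonyl group: -15.2 kcal/mol, 34%; 709 steps of the kind an electrocyclic ring opening of a cyclobutenone to a vinylketene: -1.0 kcal/mol, 59%. Within 3 points of the median of this step's class: there lie eight of ten or more of its steps, and so much a next step of the class has to allow for.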